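`Clc1ccccc1C[S:5][O:8][CH2:9][C:1]#[CH:3]`

The sulfur atom S5 of `Clc1ccccc1C[S:5][O:8][CH2:9][C:1]#[CH:3]` bears two single bonds: one to O8 and one to the methylene carbon of a benzyl group, whose benzene ring carries a chlorine atom on the carbon next to the one bearing that methylene. O8 is joined by a single bond to C9, a methylene carbon with two hydrogens, and C9 is joined to C1. C1 carries no hydrogen and has a triple bond to C3, the alkyne end, which bears one hydrogen. The reacting atoms lie in one open chain, running from S5 through O8, C9 and C1 to C3, with the chlorobenzyl group attached at the sulfur end. The reaction as drawn is `Clc1ccccc1C[S:5][O:8][CH2:9][C:1]#[CH:3]>>Clc1ccccc1C[S@@:5]([CH:3]=[C:1]=[CH2:9])=[O:8]`. The step drawn here, read from left to right, is a [2,3]-sigmatropic rearrangement of a propargylic sulfenate to an allenyl sulfoxide. The two ends of that chain become bonded: C3-S5 forms, a new carbon-sulfur bond. C9-O8 breaks, and O8 is then bonded to sulfur alone. O8-S5 rises to a double bond and C1-C9 rises to a double bond, while C3-C1, a triple bond in the reactant, is drawn as a double bond in the product. No bond of the chlorobenzyl group changes. At the saddle point the reacting atoms S5, O8, C9, C1 and C3 form a ring of five atoms. In `[CH2:9]=[C:1]=[CH:3][S@@:5](=[O:8])Cc1ccccc1Cl`, sulfur bears the doubly bonded oxygen, the chlorobenzyl group and C3, and the drawing fixes its configuration; C1 stands between two double bonds, C3 bears sulfur and one hydrogen, and C9 is a terminal methylene. On geometries from B3LYP-D3(BJ)/def2-SVP throughout: electronic energies in the gas phase, with barriers from the reactant at its lowest located minimum. This step's barrier reads 24.6 kcal/mol at B3LYP/def2-SVP and 20.5 kcal/mol at B3LYP-D3(BJ)/def2-SVP, a move by -4.1 kcal/mol. Among the 42 steps of its class computed alike the median move is -2.3 kcal/mol; between -4.0 kcal/mol and -0.5 kcal/mol lie eight of ten: this step lies under the lower end of that span. A next step of this class computed alike: its barrier at B3LYP/def2-SVP plus the class's median, give or take 1.8 kcal/mol, is what to expect at B3LYP-D3(BJ)/def2-SVP: it held in eight of ten or more of these steps. For this step too the sum came within the allowance: 22.3 kcal/mol, 1.8 kcal/mol from its barrier at B3LYP-D3(BJ)/def2-SVP; that allowance is the span's longer side: a step can lie beyond the nearer end of the span and within the allowance; taken as it is, the barrier at B3LYP/def2-SVP misses that at B3LYP-D3(BJ)/def2-SVP by 4.1 kcal/mol; this step is one of the 42 steps counted.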